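`Cl[C:2]#[N+:6][N-:9]c1ccccc1.c1csc([C:3]#[CH:1])c1>>Cl[c:2]1[n:6][n:9](-c2ccccc2)[c:3](-c2cccs2)[cH:1]1`

`Cl[C:2]#[N+:6][N-:9]c1ccccc1.C[C:3]#[CH:1]>>C[c:3]1[n:9](-c2ccccc2)[n:6][c:2](Cl)[cH:1]1`

Each of the two reactions drawn here, read from left to right, is a 1,3-dipolar cycloaddition of a nitrile imine to an alkyne.

The single change between the two structures is the group on C3: a 2-thienyl group in the 2-thienyl member, a methyl group in the methyl member. C3 is an alkyne carbon that takes a new bond, so the varied group sits directly on a reacting atom. The 2-thienyl group is a thiophene ring, four carbons and a sulfur, joined to C3 through the carbon next to the sulfur. The alkyne of the methyl member is propyne. In both alkynes the other end, C1, carries a hydrogen.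

The second molecule is identical in the two members, a nitrile imine. Chlorine sits on C2, C2 is drawn triply bonded to N6, N6 has the positive formal charge, N9 has the negative one, and N9 bears a phenyl ring.

Two bonds form in each member. C2-C1 joins the chlorine-bearing carbon to the hydrogen-bearing alkyne carbon, and N9-C3 joins the phenyl-bearing nitrogen to the carbon with the varied group. As drawn, no bond breaks. C2-N6 and C1-C3, both triple in the reactants, end up as ring bonds.

Each product is a pyrazole, a ring of five atoms made of N9, N6, C2, C1 and C3. Chlorine stays on C2, hydrogen on C1 and phenyl on N9, and the varied group on C3 stands next to N9.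

Which barrier is the lower is said only for gaps over 1.0 kcal/mol; the geometries come from B3LYP-D3(BJ)/def2-SVP for both levels; the kind of energy and the medium stay the same throughout: electronic energy, in the gas phase; a barrier means, for both members, the height above the separated molecules.

The 2-thienyl member's barrier stands at 4.3 kcal/mol and the methyl member's at 6.4 kcal/mol at M06-2X/def2-TZVP; the 2-thienyl member's is the lower by 2.1 kcal/mol.

The 2-thienyl member comes to a barrier of 3.5 kcal/mol at ωB97M-V/def2-TZVP, the methyl member to one of 5.3 kcal/mol; the 2-thienyl member's is the lower by 1.8 kcal/mol.

Between M06-2X/def2-TZVP and ωB97M-V/def2-TZVP the two barriers move by -0.8 kcal/mol (the 2-thienyl member) and -1.1 kcal/mol (the methyl member); the methyl member's barrier less the 2-thienyl member's makes a gap of +2.1 kcal/mol before the change and of +1.8 kcal/mol after, a move of 0.3 kcal/mol.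

Taking the counted pairs of the class together, 171 pairs of 185 reactions, by size, the median move is 1.5 kcal/mol for a barrier and 0.2 kcal/mol for a gap, and eight gaps of ten move by 0.5 kcal/mol or less; 95 of the pairs have a gap that is called at M06-2X/def2-TZVP: at ωB97M-V/def2-TZVP the order is kept in 88 of these, turned round in none and too close to call in 7; this pair is among those counted.

For a further pair of this class, the gap at M06-2X/def2-TZVP stands for the gap at ωB97M-V/def2-TZVP, give or take 0.5 kcal/mol in eight cases of ten; a single barrier is another matter: its median move, 1.5 kcal/mol, is at least twice the gap's, 0.2 kcal/mol; what is counted is what the change of level does to a pair's gap, not the error of either level.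

With 0.3 kcal/mol, the move of this pair's gap lies within the allowance of 0.5 kcal/mol; the pair's order holds: the 2-thienyl member has the lower barrier at M06-2X/def2-TZVP and at ωB97M-V/def2-TZVP.

How often such an estimate holds was counted on some computed cases of the class; for further cases it may hold less often.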